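Begin at the reactant end, where every bond is still as drawn on the left, and take nothing on trust. The reaction as drawn is `CC/[CH:5]=[N+:9](/C)[O-:1].CO[CH:6]=[CH2:8]>>CC[C@H:5]1[N:9](C)[O:1][CH2:8][C@H:6]1OC`.

As drawn, from left to right, this step is a 1,3-dipolar cycloaddition of a nitrone to an alkene.

The nitrone is `CC/[CH:5]=[N+:9](/C)[O-:1]`. C5 carries an ethyl group and one hydrogen, and a double bond joins it to N9. N9 carries a methyl group and the positive formal charge, and O1, bonded to N9 alone, carries the negative one. The alkene is `CO[CH:6]=[CH2:8]`. C6 carries the methoxy group and one hydrogen, and a double bond joins it to the methylene end C8.

On the right of the arrow the two molecules have become one. Two bonds form, C5-C6 and O1-C8. C5-N9 drops to a single bond, and C6-C8 drops to a single bond. The drawn ring holds five atoms: C5, N9, O1, C8 and C6. The ethyl group stays on C5, the methoxy group on C6 and the methyl group on N9.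

A drawing shows which bonds differ between its two sides. Distances, heights and the order of events have to be asked of the calculation. Its transition state has the reacting atoms in a ring of five and is exo, judged by the methoxy group on C6.

Energies are given in electronic energy at B3LYP-D3(BJ)/def2-SVP in the gas phase and a barrier is counted from the complex of the two partners, unless something else is named. Bond orders are Wiberg bond orders in the IAO basis and charges are IAO charges.

How far apart do C5 and C6 stand on the climb, and O1 and C8? The point at 26% of the stretch of the path in which the bonds change has an electronic energy at B3LYP-D3(BJ)/def2-SVP in the gas phase of 18.2 kcal/mol above the complex of the two partners, with 2.47 Å for C5-C6 (bond order 0.13), 2.32 Å for O1-C8 (0.13).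

Where on the way do C5, C6, O1 and C8 reach the transition state? The transition state lies at 53% of the stretch of the path in which the bonds change. What separates C5 from C6 and O1 from C8 there? The point at 53% of the stretch of the path in which the bonds change has an electronic energy at B3LYP-D3(BJ)/def2-SVP in the gas phase of 25.8 kcal/mol above the complex of the two partners, with 2.15 Å for C5-C6 (bond order 0.43), 2.04 Å for O1-C8 (0.41).

What does it cost to reach that arrangement of C5, C6, O1 and C8? The calculation gives a barrier of 25.8 kcal/mol at B3LYP-D3(BJ)/def2-SVP in the gas phase, in electronic energy, above the complex of the two partners. Beside it stands a barrier of 29.1 kcal/mol at ωB97M-V/def2-TZVP//B3LYP-D3(BJ)/def2-SVP in the gas phase, in electronic energy, above the complex of the two partners.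

How far have the changes around C5, C6, O1 and C8 come at the transition state? Judged by how far the bond changes have come at the transition state, 44% on average (under 40% early, over 60% late), the transition state is central; the per cent of the stretch says where it lies on the way, which is another measure.

Does one of C5-C6 and O1-C8 run ahead of the other? Along the path C5-C6 and O1-C8 change together. The path runs in one stage.

At 53% of the stretch of the path in which the bonds change, the path is not yet at its end: the energy there lies 38.6 kcal/mol above the minimum at the product end of the path. The whole step carries a -12.8 kcal/mol reaction energy at B3LYP-D3(BJ)/def2-SVP in the gas phase, in electronic energy, between the minima at the two ends of the path.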